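How high is the barrier when one ring of this molecule swings past the other? Begin with the drawing, and read it before you reach for any energy.

`CC[CH2:3][n:4]1c2nc(N3CCN(C)CC3)ccc2[n:1][c:7]1-[c:6]1[cH:2]ccc[c:9]1[Br:8]`

You see an imidazole ring fused to a pyridine ring. A propyl chain hangs on N4 of the imidazole part, and a piperazine ring capped by a methyl group sits on the pyridine part, on the carbon beside the ring nitrogen. The neural network potential OrbMol v2 gave energies and geometries alike. Now find the moving part: C7, the imidazole carbon between N1 and N4, carries a benzene ring through the bond C7-C6. No bond forms or breaks: this is a turn about the bond between two aromatic rings, through the plane.

What meets what as the benzene ring comes round? Look at the neighbours of that bond on each ring. Of the four atoms beside the axis, N4 bears a methylene carbon, N1 is bare, C9 bears a bromine and C2 bears a hydrogen. The drawing leaves three questions open for you. How far does the turn travel? Which atom passes which? And what does the bond itself do along the way?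

Take the travel first. The twist of one ring against the other goes from about 70° at the start to 3° at the saddle point and to about 80° at the end. Which atom passes which? At the saddle point N4 faces C2 and N1 faces C9, and the torsion angle N4-C7-C6-C9 is -176° at the saddle point. The passage with N4 facing C9 was not computed. Does the bond give way? C7-C6 keeps the value 1.48 Å from start to end. Does the angle at C6 move? At the start the angle C7-C6-C2 is 119°, at the saddle point 121°, at the end 120°. And how near do the passing atoms come? Where N4 passes C2, the nearest approach is H3···H2 at 1.85 Å. At the saddle point, where N1 meets C9, N1···Br8 is down to 2.94 Å.

Now return to the opening question. Read electronic energy, gas phase, counted from the starting minimum. The turn climbs a 10.5 kcal/mol barrier. Only one starting conformer was followed. What about the two ends of the path? End minus start comes to 0.5 kcal/mol, and the two count as level. One last word on where these figures come from. The potential learned to reproduce ωB97M-V/def2-TZVPD energies and forces.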